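I start at the reactant end of the path, where every bond stands as drawn on the left. Here is the whole step: `N#CC/[C:9]([CH2:6]C#N)=[O+:3]/[O-:4]>>N#CC/[C:9](=[CH:6]/C#N)[O:3][OH:4]`. As drawn, from left to right, this step is a 1,4-shift of a hydrogen from the syn alkyl group of a carbonyl oxide to its end oxygen.

I read the left side atom by atom. C9 is the central carbon. It carries a double bond to O3, and O3 is joined to O4. O3 holds the formal positive charge, O4 the formal negative charge. C9 also carries two arms, and each arm is a methylene with a cyano group on it. C6 is the carbon of one arm, and H6 is one of its two hydrogens. The other arm stays as it is on both sides of the arrow.

Now the right side. The former H6 sits on O4. C6 has one hydrogen left and a double bond to C9. O3 and O4 carry no formal charge any more. I count the drawn changes. One bond forms, H6-O4. One bond breaks, H6-C6. C9-O3 drops to a single bond. C6-C9 rises to a double bond. So one hydrogen moves, and the formal charges on O3 and O4 vanish from the drawing.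

I need two conventions now. Unless something else is named, an energy here is an electronic energy at B3LYP-D3(BJ)/def2-SVP in the gas phase, and a barrier is counted from the minimum at the reactant end of the path. The bond orders are of Wiberg's kind, in the IAO basis and the charges are IAO charges.

How high is the barrier for carrying H6 from C6 to O4? The calculation gives a barrier in electronic energy above the minimum at the reactant end of the path at B3LYP-D3(BJ)/def2-SVP in the gas phase that comes to 14.4 kcal/mol. Beside it stands a barrier in electronic energy above the minimum at the reactant end of the path at ωB97M-V/def2-TZVP//B3LYP-D3(BJ)/def2-SVP in the gas phase that comes to 14.1 kcal/mol.

Where on the path does the transition state lie? The transition state comes at 36% of the stretch of the path in which the bonds change. I stay at that spot and look at H6, with C6 and O4 as its two neighbours. 36% into the stretch of the path in which the bonds change, the electronic energy at B3LYP-D3(BJ)/def2-SVP in the gas phase stands at 14.4 kcal/mol above the minimum at the reactant end of the path; H6-O4 is 1.36 Å long (bond order 0.38), H6-C6 is 1.35 Å long (0.49).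

How far have the bond changes come there? Judged by how far the bond changes have come, the transition state is central. Along the path the bonds change in one stage.

I go on along the path and stay with H6, C6 and O4. 91% into the stretch of the path in which the bonds change, the electronic energy at B3LYP-D3(BJ)/def2-SVP in the gas phase stands at 6.5 kcal/mol below the minimum at the reactant end of the path; H6-O4 is 0.99 Å long (bond order 0.79), H6-C6 is 2.00 Å long (0.06). At 91% of that stretch the path is not yet at its end: the energy there lies 21.0 kcal/mol above the minimum at the product end of the path. For the step I note a -27.5 kcal/mol reaction energy in electronic energy between the minima at the two ends of the path at B3LYP-D3(BJ)/def2-SVP in the gas phase.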